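Bonds to make and break, straight from the labelled reaction: `COC(=O)[c:4]1[n:2][n:3][cH:6][n:1][n:10]1.COB(OC)[C:7]#[CH:11]>>COB(OC)[C:7]1=[CH:11][C@@H:6]2[N:3]=[N:2][C@@:4]1(C(=O)OC)[N:10]=[N:1]2`. The step drawn here, read from left to right, is a Diels-Alder reaction of an azine with an alkyne. Two bonds form, C4-C7 and C6-C11. No connection between two atoms is cut outright in this step; what goes is bond multiplicity, and that needs keeping straight. Left side, the azine: a six-membered ring of four nitrogens and two carbons, drawn aromatic. Its carbons, C4 and C6, stand opposite each other across the ring, and the nitrogen pairs N2, N3 and N10, N1 lie between them. C4 carries a methyl ester group, with the carbonyl carbon bonded directly to the ring, and C6 carries a hydrogen. The alkyne is terminal: C11 carries a hydrogen, and C7 carries a boron atom bearing two methoxy groups. Right side, a single bicyclic molecule holding every atom of both reactants, with no fragment lost. C4 and C6 are its bridgeheads, and three two-atom bridges link them: N2-N3, N10-N1 and C7-C11. Note to self on the drawn bond changes: C4-N2, C4-N10, N1-C6 and N3-C6 each drop to a single bond, while N2-N3 and N10-N1 each rise to a double bond. C7-C11 is triple in the alkyne and double in the product. Both bridgeheads are drawn as stereocentres. By reaction energy is meant the difference between the separate, relaxed molecules of the two sides; the energies are electronic, in the gas phase; the two levels differ in how the energy is computed, not in the structures: the geometries are those of B3LYP-D3(BJ)/def2-SVP. The reaction energy of this step is -38.2 kcal/mol at M06-2X/def2-TZVP, -41.0 kcal/mol at ωB97M-V/def2-TZVP: a shift of -2.8 kcal/mol. Among the 182 steps counted for this class, the shift has its median at -3.1 kcal/mol; -4.0 kcal/mol to -2.2 kcal/mol holds eight of ten; this step, one of those counted, lies inside that span. For a further step of this class, the class's rule gives that step's reaction energy at ωB97M-V/def2-TZVP as the one at M06-2X/def2-TZVP less 3.1 kcal/mol, allowing 0.9 kcal/mol, that span's farthest reach from its median; it is the shift's spread that the margin measures: how near either level comes to the true value is another matter. This step by the rule: -38.2 kcal/mol less 3.1 kcal/mol comes to -41.3 kcal/mol; at ωB97M-V/def2-TZVP the calculation gives -41.0 kcal/mol; the two values lie 0.3 kcal/mol apart, inside the margin; the rule aside, 2.8 kcal/mol separates the value at M06-2X/def2-TZVP from the value at ωB97M-V/def2-TZVP.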